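`C[C:1]#[N+:8][O-:7].c1coc([CH:5]=[O:9])n1>>C[C:1]1=[N:8][O:7][C@@H:5](c2ncco2)[O:9]1`

`[CH:1]#[N+:8][O-:7].c1coc([CH:5]=[O:9])n1>>c1coc([C@H:5]2[O:7][N:8]=[CH:1][O:9]2)n1`

The pair shown is made of two reactions of a single class: from left to right as drawn, a 1,3-dipolar cycloaddition of a nitrile oxide to a carbonyl group each time.

Same in both: the aldehyde on the left-hand side, C5 double-bonded to O9, with C5 attached to a five-membered ring holding one oxygen and one nitrogen. Also the same is the nitrile oxide unit it meets: C1 triple-bonded to N8, N8 formally positive, and O7 bonded to N8 and formally negative. The right-hand side of each reaction has one new ring of five atoms, running C1, N8, O7, C5, O9. Two bonds stand there that the left-hand side lacks: C1-O9 and O7-C5, both new. No link between two atoms is cut outright, but the multiple bonds change as drawn: O9-C5 drops to a single bond, and C1-N8, triple on the left, is double on the right. The formal charges on N8 and O7 are gone. Now the one change between the two reactions. In the methyl member C1 carries a methyl group; in the hydrogen member C1 carries a hydrogen atom. On both sides that group is attached directly to C1, an atom whose bonds change, and on the right C1 is the ring carbon between N8 and O9.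

The same structures, those optimised at B3LYP-D3(BJ)/def2-SVP, are used at both levels; neither the kind of energy nor the medium changes: each number is an electronic reaction energy in the gas phase; both reaction energies are defined alike: the difference between the separate, relaxed molecules of the two sides, with the left-hand side subtracted; which member has the lower, that is the more negative, reaction energy is said only for differences above 1.0 kcal/mol.

The methyl member has a reaction energy of -37.0 kcal/mol at M06-2X/def2-TZVP, the hydrogen member one of -35.7 kcal/mol; the difference comes to 1.3 kcal/mol, and the lower value belongs to the methyl member.

The reaction energies at ωB97M-V/def2-TZVP are -39.6 kcal/mol (the methyl member) and -37.1 kcal/mol (the hydrogen member): a difference of 2.5 kcal/mol, and the methyl member lies lower.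

The difference, the hydrogen member's reaction energy less the methyl member's, is what a formal exchange would cost or give: the hydrogen member's reaction forwards together with the methyl member's backwards.

Putting ωB97M-V/def2-TZVP in place of M06-2X/def2-TZVP shifts the methyl member's reaction energy by -2.6 kcal/mol and the hydrogen member's by -1.4 kcal/mol; that takes the difference from +1.3 kcal/mol to +2.5 kcal/mol: a change of 1.2 kcal/mol.

From 42 reactions of this class 42 pairs were formed and counted: the median shift of a reaction energy is 1.8 kcal/mol in size, the median change of a difference 1.2 kcal/mol; eight in ten differences change by 1.5 kcal/mol or less; a lower member can be named at M06-2X/def2-TZVP in 39 pairs: at ωB97M-V/def2-TZVP the same member is lower in 39, the other in none, and the call is too close in none; that count includes this pair.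

Looking ahead to the next pair of this class, carry the difference at M06-2X/def2-TZVP over unchanged; eight times out of ten the difference at ωB97M-V/def2-TZVP lies within 1.5 kcal/mol of that; of the 39 ranked pairs the ranking survives in 39; for a single reaction energy the median shift is 1.8 kcal/mol, above the difference's 1.2 kcal/mol yet under two times that; the counts compare one setting with the other and give no verdict on either level.

This pair: a change of 1.2 kcal/mol in the difference, within the 1.5 kcal/mol that covers eight pairs in ten; the methyl member stays the lower member, at M06-2X/def2-TZVP and at ωB97M-V/def2-TZVP.

How often such an estimate holds was counted on some computed cases of the class; for further cases it may hold less often.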